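Look at the drawn chain with me before anything else. The reactant is `O=[CH:7][NH:3][CH2:9][CH2:1][C:4]#[CH:5]`. You see a formyl group whose carbon, C7, sits on the nitrogen N3, and that nitrogen also carries a hydrogen. N3 is bonded to the methylene carbon C9, and C9 is bonded to the methylene carbon C1. C1 is bonded to C4 of an alkyne, and the other alkyne carbon, C5, is terminal and bears a hydrogen. The products are `[NH:3]=[CH2:9]` and `O=[CH:7][CH:5]=[C:4]=[CH2:1]`.

Which bonds have to change? C7-C5 forms. C7-N3 breaks, and C9-C1 breaks. N3-C9 rises to a double bond, C1-C4 rises to a double bond, and the triple bond C4-C5 drops to a double bond. The reacting atoms C7, N3, C9, C1, C4 and C5 make a ring of six atoms at the transition state, and the formyl carbon is the group handed over from nitrogen to carbon.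

What would you say about this with nothing but the drawing? A forecaster who saw only the structures tried. The forecaster reasoned that six electrons circulating in one ring should allow a single continuous passage with no shelf on the way down. The forecaster thought a carbon should be a poor migrating group. It reasoned that the amide bond to be cut should be a strengthened one, and that the linear alkyne end would have to bend toward C7. From these points the forecaster expected a costly climb. On timing, the forecaster argued that the formyl carbon would have to move partly off nitrogen before the nitrogen lone pair could expel C1 from C9, so that C7-N3 should change before C9-C1. The forecaster assumed that the two fragments would be less stable than the single molecule, and it reasoned that the saddle point should therefore lie late.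

Now walk the computed path from the reactant end. Two conventions: bond orders are Wiberg bond orders in the IAO basis, and what follows is electronic energy at B3LYP-D3(BJ)/def2-SVP in the gas phase wherever nothing else is named, with each barrier counted from the minimum at the reactant end of the path. Where do the three forming and breaking bonds stand at the start of the stretch? There, 2% into the stretch of the path in which the bonds change, the electronic energy at B3LYP-D3(BJ)/def2-SVP in the gas phase stands at 17.3 kcal/mol above the minimum at the reactant end of the path; C7-C5 is 2.53 Å long (bond order 0.04), C7-N3 is 1.38 Å long (1.17), C9-C1 is 1.70 Å long (0.89).

Next, look for the top. How high is it? The calculation puts there a 57.8 kcal/mol barrier in electronic energy above the minimum at the reactant end of the path at B3LYP-D3(BJ)/def2-SVP in the gas phase. A second level on the same geometries yields a 62.4 kcal/mol barrier in electronic energy above the minimum at the reactant end of the path at ωB97M-V/def2-TZVP//B3LYP-D3(BJ)/def2-SVP in the gas phase. On the height, the blind forecast of 52.0 kcal/mol for the barrier in electronic energy above the minimum at the reactant end of the path at B3LYP-D3(BJ)/def2-SVP in the gas phase lies 5.8 kcal/mol under the calculated value.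

Where along the stretch is that top? The transition state lies at 48% of the stretch of the path in which the bonds change. Regarding its position, the blind forecast that the transition state would be late does not hold: judged by how far the bond changes have come, the transition state is central.

Now ask about the two bonds that break. C9-C1 is half changed at 32% of the stretch of the path in which the bonds change, and C7-N3 is half changed at 64% of that stretch. As for the sequence, the blind forecast that C7-N3 would change before C9-C1 along the path does not hold: along the path C9-C1 changes before C7-N3.

What is the form of the path as a whole? The forecast that the path would run in one stage holds: the path has a single stage.

Finally, go to the product end and look at the same three distances again, now with the formyl carbon attached to C5 and the two fragments separating: 100% into the stretch of the path in which the bonds change, the electronic energy at B3LYP-D3(BJ)/def2-SVP in the gas phase stands at 39.7 kcal/mol above the minimum at the reactant end of the path; C7-C5 is 1.52 Å long (bond order 0.96), C7-N3 is 2.29 Å long (0.13), C9-C1 is 3.12 Å long (0.01).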